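Which bonds change between which atoms in the reaction `C[SiH:3](C)[O:4]/[CH:7]=[CH:6]\[C:9](C1OCCO1)=[O:8]>>C[SiH:3](C)[O:8]/[C:9](C1OCCO1)=[CH:6]\[CH:7]=[O:4]`, and what barrier does the calculation give for this step?

Si3 carries two methyl groups and one hydrogen, and its fourth bond runs to O4. O4 sits on C7, a carbon that bears one hydrogen and a double bond to C6. C6 also bears one hydrogen and a single bond to C9. C9 is a ketone carbon: it holds O8 by a double bond and also bears a dioxolane ring, a five-membered ring of three carbons and two oxygens, joined to C9 through the ring carbon that stands between those two oxygens. Across the C6-C7 double bond as drawn, O4 and C9 stand cis. O4 and O8 are the ends of one chain of five atoms, O4, C7, C6, C9, O8, and Si3 stands on O4 alone.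

The step drawn here, read from left to right, is a 1,5-shift of a silyl group between the two oxygens of a silyl enol ether of a 1,3-dicarbonyl compound.

Si3 is the atom that changes partner: the O8-Si3 bond forms and the O4-Si3 bond breaks. Along the chain, C7-O4 rises to a double bond, C6-C7 drops to a single bond, C9-C6 rises to a double bond, and O8-C9 drops to a single bond. The two methyl groups and the hydrogen on Si3 and the dioxolane ring on C9 are the same on both sides of the arrow. In the product, C7 is an aldehyde carbon with O4 as its carbonyl oxygen, O8 bears the silyl group, and O8 and C7 stand cis across the new double bond between C9 and C6.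

Gas phase, electronic energies, barriers from the reactant at its lowest located minimum; the geometries come from B3LYP-D3(BJ)/def2-SVP. The barrier of this step: 10.2 kcal/mol at M06-2X/def2-TZVP; 8.4 kcal/mol at ωB97M-V/def2-TZVP; the move, -1.8 kcal/mol. That move has a median of -1.3 kcal/mol in its class (96 steps computed alike) and runs from -1.8 kcal/mol to -0.6 kcal/mol in eight of ten: this step lies at the lower edge of that span. Add the class's median to a barrier at M06-2X/def2-TZVP: in eight of ten or more of these steps the sum lay within 0.7 kcal/mol of the barrier at ωB97M-V/def2-TZVP; on a next step of the class allow for as much. On this step itself 10.2 kcal/mol with the median added gives 8.9 kcal/mol, 0.5 kcal/mol from the 8.4 kcal/mol at ωB97M-V/def2-TZVP: within that allowance; with nothing added the two barriers lie 1.8 kcal/mol apart; this step is itself among the 96 steps counted.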